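The structure is `Cc1c[c:6]([NH:5][C:4](c2c([OH:1])nn3ccccc23)=[O:3])[c:7](C)cc1Sc1ccncc1`. At one end stands a pyridine ring, joined through the carbon opposite its ring nitrogen to a sulfur atom. That sulfur bridges to a benzene ring, which carries a methyl group beside the sulfur and, across the ring, C6, whose neighbour C7 holds a second methyl group. From C6 the chain passes to N5, which holds H5, and on to C4, the carbonyl carbon bearing O3. C4 meets a fused pair of rings, one of five atoms and one of six, sharing a nitrogen. The five-membered ring has two adjacent nitrogens, and the hydroxyl O1 stands on the carbon next to the one holding C4. The moving part is C4-N5. No bond forms or breaks: this is a turn around the carbon-nitrogen bond of an N-aryl amide. Before the turn C6 stands on the side of O3, and after the turn H5 does. A neural network potential named OrbMol v2 gave both geometries and energies.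

The forecaster took the start to be the usual arrangement, and the end to be the less favoured one, with the aryl group pushed against the fused rings. It reasoned that the hydroxyl O1 donated a hydrogen bond to O3, which polarised the carbonyl, stiffened the C4-N5 link, and could persist along the whole path, touching the barrier but hardly the difference between the ends. Against that, it judged, the aryl group on N5 competed for the nitrogen lone pair and eased the twist relative to an alkyl amide, though the ortho methyl turned the ring out of the amide plane and partly undid this competition. The sulfur and pyridine groups seemed too distant to matter. It placed the end above the start, with the twisted aryl crowding the fused ring and some face-to-face contact recovering a little energy. At the saddle point it pictured the nitrogen lone pair withdrawn from the carbonyl, a pyramidal N5, and a stretched axis.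

The calculation then follows the same path. Barriers start from the starting form, as gas-phase electronic energy, save where noted. The path climbs to a barrier of 14.3 kcal/mol in electronic energy. One initial conformer lies behind the barrier. The forecast is set beside that figure. For the barrier in electronic energy the forecast came to 17.0 kcal/mol, 2.7 kcal/mol too high. The same saddle point carries a barrier of 13.9 kcal/mol in free energy at 298 K, Grimme's treatment of low modes. The next energy compares the two ends. The end lies 5.5 kcal/mol above the start in electronic energy. For end minus start in electronic energy the guess stood at 4.5 kcal/mol, 1.0 kcal/mol too low. The free energy of the step at 298 K comes to 5.3 kcal/mol. The end form faces a return barrier of 8.8 kcal/mol in electronic energy. The potential stands in for ωB97M-V in def2-TZVPD.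

The geometry begins with the axis itself. C4-N5 is 1.37 Å before the turn, 1.44 Å in the transition structure and 1.38 Å after the turn. On the axis at the saddle point the forecaster said 1.43 Å, which is 0.01 Å too short. Does the carbonyl take part? At the saddle point C4-O3 is 1.21 Å; it is 1.22 Å before the turn and 1.22 Å after the turn. How far does the amide nitrogen leave its starting geometry? At the transition state the sum of the three bond angles at N5 comes to about 350°; it is 360° before the turn and 357° after the turn. Where do the atoms on N5 go along the path? At the saddle point the dihedral angle O3-C4-N5-H5 comes to 105°; it is about 180° before the turn and about 10° after the turn. At the transition state the torsion angle O3-C4-N5-C6 comes to -114°; it is about 0° before the turn and about -150° after the turn. At the saddle point both groups on N5 lean away from O3, one on each face of the carbonyl plane. What becomes of the contact between the amide hydrogen and the hydroxyl oxygen? At the saddle point H5···O1 measures 2.8 Å; it is 2.1 Å before the turn and 4.0 Å after the turn. The computed start thus has O1 facing H5, and lacks the hydrogen bond from O1 to O3 that the forecaster expected. Does the motion stay confined to the amide? The group joined through C6-N5 turns as well. The tilt about C6-N5, counted from flat, reads about 25° in the transition state, against about 15° before the turn and about 35° after the turn. Only one of the two ways over the top was calculated.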